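The bonds to make and break can be read straight from the drawn step, `C[S:2]CC1CC1.CCC[CH2:3][Br:1]>>CCC[CH2:3][S@@+:2](C)CC1CC1.[Br-:1]`: S2-C3 forms and C3-Br1 breaks. The step drawn here, read from left to right, is a bimolecular alkylation of a sulfide by an alkyl halide to a sulfonium salt.

Look at what goes into the flask. The sulfide carries a methyl group and a methylene joined to a three-membered ring. C3 is the end carbon of a butyl chain, and Br1 is bonded to it. In the product S2 carries three carbons and a positive charge, and Br1 stands alone as bromide, `[Br-]`. Two neutral molecules go in and two charged species come out.

When someone hands me a barrier for a pair like this, I have questions. How high is it? Counted from where: from the two molecules apart, or from the pair once they have met? And what becomes of the number when the energy comes from another method?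

For the numbers that answer these, the level is ωB97M-V/def2-TZVP//B3LYP-D3(BJ)/ma-def2-SVP (with p functions on hydrogen) in a conductor-like polarizable continuum model of acetonitrile and the energies are given in electronic energy, unless something else is named; a barrier is counted from the separated molecules; the geometries were optimised in that medium too. Counted that way, this step has a barrier in electronic energy above the separated molecules at ωB97M-V/def2-TZVP//B3LYP-D3(BJ)/ma-def2-SVP (with p functions on hydrogen) in a conductor-like polarizable continuum model of acetonitrile that comes to 17.2 kcal/mol.

The two partners also form a complex, and that complex is a starting point of its own. Begin the count there and the same saddle point carries a barrier in electronic energy above the complex of the two partners at ωB97M-V/def2-TZVP//B3LYP-D3(BJ)/ma-def2-SVP (with p functions on hydrogen) in a conductor-like polarizable continuum model of acetonitrile that comes to 20.8 kcal/mol.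

The method used for the geometries gives its own distance between the two starting points. Counted from the complex of the two partners the barrier in electronic energy at B3LYP-D3(BJ)/ma-def2-SVP (with p functions on hydrogen) in a conductor-like polarizable continuum model of acetonitrile is 5.1 kcal/mol higher than counted from the separated molecules. One caution: in a basis of this size each partner borrows the other's basis functions once the two are close, which lowers the complex and the transition state by a few kcal/mol against the separated molecules (basis-set superposition).

Now keep the structures as they are and change only the method behind the energy. On the geometries optimised at B3LYP-D3(BJ)/ma-def2-SVP (with p functions on hydrogen), the saddle point's and those of the minima on both sides, the barrier in electronic energy above the separated molecules in a conductor-like polarizable continuum model of acetonitrile comes to 10.6 kcal/mol at B3LYP-D3(BJ)/ma-def2-SVP (with p functions on hydrogen), 11.1 kcal/mol at B3LYP-D3(BJ)/def2-TZVP, 14.3 kcal/mol at PBE0-D3(BJ)/def2-TZVP and 17.2 kcal/mol at ωB97M-V/def2-TZVP.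

That leaves the far end of the path, where the sulfonium salt stands. The step shows a reaction energy in electronic energy between the minima at the two ends of the path at B3LYP-D3(BJ)/ma-def2-SVP (with p functions on hydrogen) in a conductor-like polarizable continuum model of acetonitrile that comes to -9.8 kcal/mol. The calculation also has a reaction energy in electronic energy between the minima at the two ends of the path at ωB97M-V/def2-TZVP//B3LYP-D3(BJ)/ma-def2-SVP (with p functions on hydrogen) in a conductor-like polarizable continuum model of acetonitrile that comes to -10.1 kcal/mol.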